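The ring in which the bonds change has six atoms, and the reaction as drawn shows where they come from: `C=C/C=C/[c:2]1o[cH:6][cH:7][cH:3]1.COC(=O)C[CH:4]=[O:1]>>C=C/C=C/[C@@:2]12O[C@@H:6]([CH:7]=[CH:3]1)[O:1][C@@H:4]2CC(=O)OC`. Four of them, C2, C3, C7 and C6, are carbons of the furan ring in `C=C/C=C/[c:2]1[cH:3][cH:7][cH:6]o1`, which carries the dienyl chain on C2. The other two, C4 and O1, are the carbonyl of the aldehyde `COC(=O)C[CH:4]=[O:1]`. As drawn, from left to right, this step is a hetero-Diels-Alder reaction of a diene with a heterodienophile. Reading across the arrow, C2-C4 forms and C6-O1 forms, so a new six-membered ring closes, with the furan oxygen left as a bridge between C2 and C6. In the same step C4-O1 drops to a single bond, C2-C3 drops to a single bond, C7-C6 drops to a single bond, and C3-C7 rises to a double bond. The transition state on this path is exo.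

How high is the pass between these structures? And when one saddle point can be quoted as several numbers, what does each of them count? Unless something else is named, an energy here is an electronic energy at ωB97M-V/def2-TZVP on geometries from B3LYP-D3(BJ)/def2-SVP in the gas phase and a barrier is counted from the separated molecules. In the calculation, the exo saddle point carries a barrier of 22.7 kcal/mol at ωB97M-V/def2-TZVP//B3LYP-D3(BJ)/def2-SVP in the gas phase, in electronic energy, above the separated molecules.

What happens when the bare electronic energy gives way to the next kind of energy? The zero-point term comes in to begin with, and the same saddle point then carries a barrier of 24.4 kcal/mol at ωB97M-V/def2-TZVP//B3LYP-D3(BJ)/def2-SVP in the gas phase, in electronic energy with zero-point energy, above the separated molecules. Seen as a shift, going from electronic energy to electronic energy with zero-point energy at B3LYP-D3(BJ)/def2-SVP in the gas phase raises the barrier, counted from the separated molecules, by 1.7 kcal/mol. Enthalpy is the next kind, and here the saddle point has a barrier of 23.4 kcal/mol at ωB97M-V/def2-TZVP//B3LYP-D3(BJ)/def2-SVP in the gas phase, in enthalpy, above the separated molecules. Going from electronic energy to enthalpy at B3LYP-D3(BJ)/def2-SVP in the gas phase moves the barrier, counted from the separated molecules, by 0.7 kcal/mol: the two values count as about the same.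

Free energy comes after that, and the saddle point now stands at a barrier of 39.2 kcal/mol at ωB97M-V/def2-TZVP//B3LYP-D3(BJ)/def2-SVP in the gas phase, in free energy (harmonic, 1 atm), above the separated molecules. Going from electronic energy to free energy (harmonic, 1 atm) at B3LYP-D3(BJ)/def2-SVP in the gas phase raises the barrier, counted from the separated molecules, by 16.5 kcal/mol. The free energy then changes its treatment of the low modes, which gives a barrier of 39.5 kcal/mol at ωB97M-V/def2-TZVP//B3LYP-D3(BJ)/def2-SVP in the gas phase, in free energy (low modes after Grimme, 1 atm), above the separated molecules. Going from electronic energy to free energy (low modes after Grimme, 1 atm) at B3LYP-D3(BJ)/def2-SVP in the gas phase raises the barrier, counted from the separated molecules, by 16.8 kcal/mol.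

One choice remains on this path, the standard state. A standard state is the reference at which a free energy is quoted: for a dissolved species it is a fixed concentration in moles per litre, where the other convention fixes a pressure. With that molar reference, the harmonic treatment gives a barrier of 37.3 kcal/mol at ωB97M-V/def2-TZVP//B3LYP-D3(BJ)/def2-SVP in the gas phase, in free energy (harmonic, 1 M), above the separated molecules. The treatment of the low modes after Grimme, on the same reference, gives a barrier of 37.6 kcal/mol at ωB97M-V/def2-TZVP//B3LYP-D3(BJ)/def2-SVP in the gas phase, in free energy (low modes after Grimme, 1 M), above the separated molecules.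

The saddle point leads on to the bridged bicyclic product. The step has a 17.2 kcal/mol reaction energy at B3LYP-D3(BJ)/def2-SVP in the gas phase, in electronic energy, between the minima at the two ends of the path. The path shows an 8.3 kcal/mol reaction energy at ωB97M-V/def2-TZVP//B3LYP-D3(BJ)/def2-SVP in the gas phase, in electronic energy, between the minima at the two ends of the path.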